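`FC(F)(F)[C:4]([CH:7]=[C:8]=[O:3])=[O:6].[CH2:9]=[O:10]>>FC(F)(F)[C:4]1=[CH:7][C:8](=[O:3])[O:10][CH2:9][O:6]1`

`C[Si](C)(C)[C:4](=[O:6])[CH:7]=[C:8]=[O:3].[CH2:9]=[O:10]>>C[Si](C)(C)[C:4]1=[CH:7][C:8](=[O:3])[O:10][CH2:9][O:6]1`

The pair shown is made of two reactions of a single class: from left to right as drawn, a [4+2] cycloaddition of an alpha-oxoketene with a carbonyl compound to a 1,3-dioxin-4-one each time.

The single change between the two reactions is the group on C4: a trifluoromethyl group in the trifluoromethyl member, a trimethylsilyl group in the trimethylsilyl member. The left-hand side of each reaction holds two separate molecules. One is the open-chain alpha-oxoketene, in which C4 carries the group, is doubly bonded to O6 and is joined to C7, while C7 is doubly bonded to C8 and C8 doubly bonded to O3. The other is the carbonyl compound, with the methylene carbon C9 doubly bonded to O10. The right-hand side holds a single molecule, a six-membered ring of C4, C7, C8, O10, C9 and O6, with O3 outside the ring on C8. In both members the right-hand side has two bonds that the left-hand side lacks, O6-C9 and C8-O10. No atom pair loses its bond outright. O6-C4, C9-O10 and C7-C8 each drop to a single bond, and C4-C7 rises to a double bond. On each side the changed group sits on C4, an atom whose bonds to O6 and C7 change, and next to O6, one end of the new bond O6-C9.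

Right-hand side less left-hand side, taken between the separate, relaxed molecules of the two sides: that is either member's reaction energy; the four reaction energies are computed at B3LYP-D3(BJ)/def2-SVP for the gas phase; a difference of 1.0 kcal/mol or less is too close to call; above that, the lower reaction energy is the more negative or less positive one; structures are not part of the comparison: reactants and products are those of B3LYP-D3(BJ)/def2-SVP, and so are the harmonic frequencies; in the free energies the temperature is 298.15 K and each molecule is an ideal gas at 1 atm; where two molecules become one, the free motion of two is traded for vibration in one, and the entropy so lost puts the reaction energy in free energy above the electronic one.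

In electronic energy, -35.2 kcal/mol is computed as the reaction energy of the trifluoromethyl member, -39.9 kcal/mol as that of the trimethylsilyl member; the two differ by 4.7 kcal/mol, with the trimethylsilyl member the lower.

The trifluoromethyl member has a reaction energy of -15.6 kcal/mol in free energy, the trimethylsilyl member one of -20.6 kcal/mol: a difference of 5.0 kcal/mol, and the trimethylsilyl member lies lower.

Subtracting the trifluoromethyl member's reaction energy from the trimethylsilyl member's gives the energy of a formal exchange: the trimethylsilyl member's reaction forwards, the trifluoromethyl member's backwards.

As the kind of energy changes, the trifluoromethyl member's reaction energy shifts by +19.6 kcal/mol, the trimethylsilyl member's by +19.3 kcal/mol; that takes the difference from -4.7 kcal/mol to -5.0 kcal/mol: a change of 0.3 kcal/mol.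

From 468 reactions of this class 824 pairs were formed and counted: the median sizes are 19.7 kcal/mol for the shift of a reaction energy and 0.4 kcal/mol for the change of a difference; in eight pairs out of ten the change stays at 0.8 kcal/mol or less; a lower member can be named in electronic energy in 551 pairs: in free energy the same member is lower in 498, the other in 3, and the call is too close in 50; this pair is part of that count.

In the case of one more pair from this class, take the difference as it stands in electronic energy and use that value in free energy: eight pairs out of ten stay within 0.8 kcal/mol; the ranking is kept in 498 of 551 ranked pairs; for a single reaction energy the median shift is 19.7 kcal/mol, two times the difference's 0.4 kcal/mol or more; the 0.8 kcal/mol reflects how the differences scatter, not how accurate the harmonic treatment is.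

Carried over unchanged, this pair's difference would be off by 0.3 kcal/mol, within the 0.8 kcal/mol allowed; the trimethylsilyl member stays the lower member, in electronic energy and in free energy.

How often such an estimate holds was counted on some computed cases of the class; for further cases it may hold less often.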